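I begin with the bonds in `O=c1n(c(=O)c(-c2cccc(c2)OC)c(n1Cc1c(F)cccc1C(F)(F)F)C)C[C@H](C)N([C:4](=[O:8])[O:9][C:2](C)([CH3:6])C)C1CCCC1>>c1(-c2cccc(OC)c2)c(n(c(=O)n(c1C)Cc1c(cccc1C(F)(F)F)F)C[C@@H](N([C:4](=[O:9])[OH:8])C1CCCC1)C)=O.C[C:2](=[CH2:6])C`. O8-H6 has to form. O9-C2 has to break. C6-H6 has to break. In kind, the step is a loss of isobutene from a tert-butyl carbamate.

Now the neighbours. C4 carries O8, O9 and a nitrogen that bears the cyclopentyl ring. O9 links C4 to C2. C2 carries C6 and two methyl groups, and H6 sits on C6. In the product the former H6 sits on O8, and C2 is part of isobutene. C4-O8 drops to a single bond. C4-O9 becomes a double bond. C2-C6 turns into a double bond.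

I now have three questions. How far apart are the reacting atoms at the transition state? Is H6 nearer to C6 or to O8 there? How much bonding does each changing bond have there?

Reactant first. I note an O9-C2 distance of 1.46 Å at the path's start and C6-H6 at 1.09 Å at the reactant end. For the product I note O8-H6 of length 0.98 Å at the product end of the path. Now the saddle point. Here I find 1.35 Å for O8-H6 and 2.09 Å for O9-C2 and 1.28 Å for C6-H6 at the saddle point.

I turn to the bonding. For this, bond orders are of Wiberg's kind, from GFN2-xTB. For the three bonds that form or break, I read O8-H6 with a bond order of 0.32 at the transition state, O9-C2 with a bond order of 0.26 and C6-H6 with a bond order of 0.52. Around C4 and C2, I read C4-O8 with a bond order of 1.32, C4-O9 with a bond order of 1.37 and C2-C6 with a bond order of 1.35.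

That leaves the energy. What is the barrier, and what does the whole step cost? The neural network potential OrbMol v2 gave both geometries and energies. The potential mimics ωB97M-V/def2-TZVPD. Electronic energies were corrected by a small network taught on like steps at the potential's target DFT level. For the energies, the zero is the minimum at the start of the path, in gas-phase free energy (low modes treated after Grimme, 1 atm and 298 K). The computation finds an activation barrier of 37.6 kcal/mol. For the step as a whole, I get a reaction energy of 8.2 kcal/mol between the two end minima, where the products stay together as one complex. The path was followed from one starting conformer. Thermal terms come from the uncorrected potential.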